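In `[H]/N=[C:6](\C)[N:2](C)/[C:7](C)=[N:8]/[H]>>[H]/N=[C:6](\C)[NH:8]/[C:7](C)=[N:2]/C`, the bond N8-C6 has to be made and the bond C6-N2 has to be broken. A carbon-nitrogen bond forms, a carbon-nitrogen bond breaks, a carbon-nitrogen single bond becomes a double bond and a carbon-nitrogen double bond becomes a single bond: this pattern the step shares with the other members of its class, steps that start from one molecule, all from two public data sets, all recomputed alike. Of a structure only the changing bonds, and which of them have an atom in common, decide on membership; 9 non-hydrogen atoms is the largest member's size.

What is the reactant? It is one open-chain molecule with no formal charge, built around N2, a nitrogen that carries a methyl group and is bonded to the two carbons C6 and C7. Each of these carbons bears a methyl group of its own. C6 has a double bond to an unlabelled nitrogen that carries one hydrogen. C7 has a double bond to N8, which also carries one hydrogen.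

Which atoms exchange partners? C6 loses N2 as a neighbour and gains N8, the end nitrogen on the other carbon. C7-N2 rises to a double bond, and N8-C7 drops to a single bond.

How are the reacting atoms arranged at the saddle point? There, C6, N2, C7 and N8 form a ring of four atoms.

What is new in the product? The new N8-C6 bond places N8, with its hydrogen, between C6 and C7. N2, with its methyl group, now stands at the end of the chain on C7, and its only other neighbour is that carbon.

Electronic energies in the gas phase, barriers from the minimum at the reactant end of the path; both levels on geometries from B3LYP-D3(BJ)/def2-SVP. This step's barrier reads 48.8 kcal/mol at M06-2X/def2-TZVP and 47.1 kcal/mol at ωB97M-V/def2-TZVP, a move by -1.7 kcal/mol. That move has a median of -1.7 kcal/mol in its class (83 steps computed alike) and runs from -2.7 kcal/mol to -1.2 kcal/mol in eight of ten: this step lies inside that span. The rule to carry over to a next step of this class computed alike: barrier at M06-2X/def2-TZVP plus the class's median gives the barrier at ωB97M-V/def2-TZVP, within 1.0 kcal/mol for eight of ten or more of the steps counted. On this step itself the barrier at M06-2X/def2-TZVP lies 1.7 kcal/mol from the one at ωB97M-V/def2-TZVP; the median added brings it to 47.1 kcal/mol, 0.0 kcal/mol away: within the allowance. The 83 steps counted include this step.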